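Student: How far along its path does the saddle point of this step lie, and does it stand where the others of its class stand?

Tutor: Let us take it slowly, and begin with the groups on the reacting atoms, as the drawing has them: `O=C(C1CC1)[CH:6]=[CH2:10].C[C:4](=[O:1])[O:9][OH:2]>>O=C(C1CC1)[C@H:6]1[CH2:10][O:2]1.C[C:4]([OH:1])=[O:9]`. Two molecules stand on the left of the arrow. One of them is `[CH2:10]=[CH:6]C(=O)C1CC1`. Its carbon-carbon double bond joins C6 and C10. C10 is a methylene end, with two hydrogens and no other group on it. C6 carries one hydrogen and a carbonyl group. The carbon of that carbonyl group carries a cyclopropyl group, so the cyclopropyl group sits next to the carbonyl group and stands on no reacting atom itself.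

The other molecule is `C[C:4](=[O:1])[O:9][OH:2]`, peracetic acid. C4 carries a methyl group, a double bond to O1 and a single bond to O9. O9 is joined to O2, and O2 carries H2. Read along the chain, that gives O1, C4, O9, O2 and H2, with the two oxygens O9 and O2 side by side in the middle.

As drawn, from left to right, this step is an epoxidation of an alkene by a peracid (the Prilezhaev reaction).

Now follow the atoms across the arrow. O2 is the atom that moves from one molecule to the other. C10-O2 forms and C6-O2 forms, so this one oxygen ends up bound to both carbons of the old double bond. C10-C6 drops to a single bond, and the three atoms C6, C10 and O2 are joined to one another. On the peracid side, O2-O9 breaks and O2-H2 breaks. H2 does not stay on the travelling oxygen: H2-O1 forms, and the hydrogen lands on the oxygen that was the carbonyl oxygen. C4-O1 drops to a single bond, and O9-C4 rises to a double bond. The two oxygens on C4 have thus traded roles.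

Count it up: three bonds form and two break. All of this belongs to the same step. On the right of the arrow stand the epoxide `O=C(C1CC1)[C@H]1CO1`, whose new ring has three atoms and which keeps its carbonyl and cyclopropyl groups as drawn, and acetic acid, `CC(=O)O`.

Energies are electronic, at B3LYP-D3(BJ)/def2-SVP in the gas phase, counted from the complex of the two partners; how far a bond has come means the share made of its change in Wiberg bond order between the path's two ends.

The step has a barrier of 22.8 kcal/mol and a reaction energy of -53.3 kcal/mol.

The saddle point in numbers: C10-O2 1.88 Å (bond order 0.43), C6-O2 2.19 Å (bond order 0.26), H2-O1 1.58 Å (bond order 0.18), O2-H2 1.02 Å (bond order 0.68) and O2-O9 1.83 Å (bond order 0.52).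

There the several forming and breaking bonds have come 30% of their way on the mean; in its class, 120 steps computed alike, the median is 28% and eight of ten lie between 23% and 32%: this step lies inside that span.

These steps split at their median reaction energy, -52.6 kcal/mol: the more downhill half has its saddle points at a median of 27%, the other half at 29%: in this class the bonds have come less far at the saddle points of the more downhill steps; this step is of the more downhill half.

Beside two other classes computed alike, from the most downhill on, each with its median reaction energy and the median of how far the bonds have come at its saddle points: this step's own class, 120 steps: -52.6 kcal/mol, 28%; 45 steps of the kind a 1,3-dipolar cycloaddition of an azimine to an alkene: -26.9 kcal/mol, 39%; 152 steps of the kind a [1,5]-sigmatropic shift of a silyl group around a cyclopentadiene ring: +1.4 kcal/mol, 51%.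

Within 5 points of the median of this step's class: there lie eight of ten or more of its steps, and so much a next step of the class has to allow for; less far the more downhill that next step is.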